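A: The forecaster could see the structures, the bonds that change, the level and the medium, and it could see no number of the calculation. The step as drawn is `C#C[C:8](C)([C:1](=C)C)[CH2:7][CH:4]=O>>C#C[C:8](C)=[CH2:7].C=[C:1](C)[CH:4]=O`.

B: What does the drawing itself give?

A: One molecule comes apart into two. C8 carries a methyl group, the ethynyl group, the isopropenyl unit through C1, and C7, which is joined to the aldehyde carbon C4. C1-C8 breaks, C4-C7 breaks and C1-C4 forms, while C8-C7 rises to a double bond. The reacting atoms C1, C4, C7 and C8 form a ring of four atoms at the transition state.

B: How did the forecaster get from that to a barrier?

A: The forecaster reasoned that this is a formal metathesis of two sigma bonds, the open-chain analogue of a cyclobutane cycloreversion. It judged that such a four-electron exchange lacks an allowed concerted pathway. The barrier should therefore lie above the ordinary pericyclic range.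

B: Anything to soften that?

A: The substituents should help somewhat. The forecaster reasoned that stretching C1-C8 would leave a tertiary propargylic centre on C8 with radical character spread along the alkyne. It expected formyl-like stabilization on C4 as C4-C7 stretches.

B: And the geometry?

A: The forecaster pictured the aldehyde pi system lending its orbital to the new C1-C4 contact, with some diradicaloid character in the transition state. It guessed a distance for each of C1-C4 and C1-C8.

B: And the position along the path?

A: The forecaster reasoned that a conjugated enyne and a conjugated enal should keep the step modestly uphill or even downhill. It concluded that the transition state should be central.

B: Now the calculation. How high is the climb?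

A: Energies are given in electronic energy at ωB97M-V/def2-TZVP//B3LYP-D3(BJ)/def2-SVP in the gas phase, unless something else is named, and a barrier is counted from the minimum at the reactant end of the path. For the whole fragmentation the calculation has a reaction energy of 13.9 kcal/mol in electronic energy between the minima at the two ends of the path at ωB97M-V/def2-TZVP//B3LYP-D3(BJ)/def2-SVP in the gas phase. The climb comes out as a 78.3 kcal/mol barrier in electronic energy above the minimum at the reactant end of the path at ωB97M-V/def2-TZVP//B3LYP-D3(BJ)/def2-SVP in the gas phase. The blind forecast of 58.0 kcal/mol for the barrier in electronic energy above the minimum at the reactant end of the path at ωB97M-V/def2-TZVP//B3LYP-D3(BJ)/def2-SVP in the gas phase came out 20.3 kcal/mol too low.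

B: What about the two bonds that break?

A: At the reactant end of the path the structure has C1-C8 at 1.54 Å at the reactant end of the path and C4-C7 at 1.51 Å. The optimised transition state shows C1-C8 at 2.19 Å at the transition state. The forecast of 2.10 Å for C1-C8 came out 0.09 Å too short, which counts as a hit.

B: And the bond that forms?

A: The same structure holds C1-C4 at 1.79 Å. The forecast of 2.20 Å for C1-C4 came out 0.41 Å too long. The path ends with C1-C4 at 1.49 Å at the product end of the path. C1-C8 at the transition state, 2.19 Å, is longer than C4-C7, 1.58 Å.

B: What do the bond orders add?

A: The charges are IAO charges and the bond orders are of Wiberg's kind, in the IAO basis, at B3LYP-D3(BJ)/def2-SVP. The transition state has C1-C4 with a bond order of 0.62 at the transition state, C1-C8 with a bond order of 0.32 and C4-C7 with a bond order of 0.86. Beside them stands C8-C7 with a bond order of 1.04.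

B: In what sequence do the bonds move?

A: Along the path the bonds change in one stage. Along the path C1-C8 changes before C4-C7, and along the path C4-C7 lags behind C1-C4. The calculation assigns a synchronicity of 0.66 at the transition state.

B: How far has each bond come?

A: C1-C4 has covered 60% of the way to its product bond order at the transition state; C1-C8 has covered 67% of the way to its product bond order; and C4-C7 has covered 15% of the way to its product bond order. The three forming and breaking bonds have made 47% of their change in bond order on average.

B: Where does that put the transition state as a whole?

A: The blind forecast that the transition state would be central holds: the transition state is central.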